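I start with what is drawn: `[CH3:5][OH:8].CC(C)(C1OCCO1)[CH:1]=[O:9]>>[CH2:5]=[O:8].CC(C)(C1OCCO1)[CH2:1][OH:9]`. On the left, C5 carries H5, two other hydrogens and the oxygen O8. O8 carries H8. C1 is the aldehyde carbon, double-bonded to O9 and bearing one hydrogen. Its other neighbour is a quaternary carbon. That neighbour holds two methyl groups and a five-membered ring with two oxygens. The right side holds `C=O` and the alcohol `CC(C)(CO)C1OCCO1`.

So I count the bonds. Two bonds form: H5-C1 and H8-O9. Two bonds break: H5-C5 and O8-H8. C5-O8 rises to a double bond, and C1-O9 drops to a single bond. H5 goes from C5 to C1. H8 goes from O8 to O9. The step drawn here, read from left to right, is an uncatalysed transfer of two hydrogens from an alcohol to a carbonyl group.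

What would one expect from the structures alone? The forecaster reasoned that the two transfers would be coupled in one cyclic arrangement. It reasoned that the climb would be costly because no acid or base would be there to help. The forecaster judged that the step would be roughly balanced in energy, so the transition state should sit near the middle. It reasoned that the proton between two oxygens would move in a shallower potential than the hydride between two carbons. The forecaster expected H8-O9 to change before H5-C1. It expected a path in two stages, with proton movement in the first and hydride movement in the second.

Now I need energies. Unless the sentence names something else, read every energy as electronic energy at B3LYP-D3(BJ)/def2-SVP in the gas phase and every barrier as measured from the complex of the two partners. Bond orders are Wiberg bond orders in the IAO basis.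

Where does the transition state lie? 47% of the stretch of the path in which the bonds change lies before the transition state. I stop there and look at H5-C1, H8-O9, H5-C5 and O8-H8. 47% of the way along the stretch of the path in which the bonds change, the electronic energy at B3LYP-D3(BJ)/def2-SVP in the gas phase lies 31.7 kcal/mol above the complex of the two partners; H5-C1 measures 1.34 Å (bond order 0.47), H8-O9 measures 1.20 Å (0.43), H5-C5 measures 1.35 Å (0.46), O8-H8 measures 1.18 Å (0.44). How far has each bond come at that point? At the transition state, H5-C1, H8-O9, H5-C5 and O8-H8 are about equally far along. The blind forecast that the transition state would be central holds: judged by how far the bond changes have come at the transition state, 50% on average (under 40% early, over 60% late), the transition state is central; the per cent of the stretch says where it lies on the way, which is another measure.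

How high is the top? The calculation gives a 37.0 kcal/mol barrier at ωB97M-V/def2-TZVP//B3LYP-D3(BJ)/def2-SVP in the gas phase, in electronic energy, above the complex of the two partners. Beside it stands a 31.7 kcal/mol barrier at B3LYP-D3(BJ)/def2-SVP in the gas phase, in electronic energy, above the complex of the two partners. The blind forecast of 36.0 kcal/mol for the barrier in electronic energy above the complex of the two partners at B3LYP-D3(BJ)/def2-SVP in the gas phase came out 4.3 kcal/mol too high.

I cross the top and check H5-C5 and O8-H8 again. 78% of the way along the stretch of the path in which the bonds change, the electronic energy at B3LYP-D3(BJ)/def2-SVP in the gas phase lies 18.7 kcal/mol above the complex of the two partners; H5-C1 measures 1.12 Å (bond order 0.84), H8-O9 measures 0.98 Å (0.73), H5-C5 measures 1.72 Å (0.10), O8-H8 measures 1.54 Å (0.14). At 78% of that stretch the path is not yet at its end: the energy there lies 12.8 kcal/mol above the minimum at the product end of the path. The step comes with a 5.9 kcal/mol reaction energy at B3LYP-D3(BJ)/def2-SVP in the gas phase, in electronic energy, between the minima at the two ends of the path.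

Do the bonds change together or one after the other? The blind forecast that H8-O9 would change before H5-C1 along the path stays open: the calculation does not settle it. The forecast that the path would run in two stages does not hold: along the path the bonds change in one stage.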